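How high is the barrier for this step? Turn to the drawing first.

`[Pd+:3]([c:4]1cnc(s1)CNc1cc(c2c(cns2)c1)C)(<-[OH:2][B-:1]1(OCCO1)[c:6]1ccc(F)cc1)<-[P:5](c1ccccc1)(c1ccccc1)c1ccccc1>>[Pd:3]([c:6]1ccc(F)cc1)(<-[P:5](c1ccccc1)(c1ccccc1)c1ccccc1)([c:4]1sc(nc1)CNc1cc(c2sncc2c1)C)<-[OH:2][B:1]1OCCO1`

The step is the transmetalation of an aryl boronate to palladium. At the start, Pd3 holds the thiazole ring through C4, and O2, the hydroxy oxygen on B1, gives both electrons to the metal. Pd3 carries triphenylphosphine through P5. B1 also carries the glycol ring and, through C6, the fluorophenyl ring. C6 already touches Pd3 at the start, though the drawing shows no bond between the two. C6 leaves B1 for Pd3. At the end, B1 keeps O2 and its glycol ring, and Pd3 holds both carbon-bound rings. The source of both geometries and energies is OrbMol v2, a neural network potential.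

A forecaster studied the same drawing. The forecaster took Pd3 for a cationic square-planar centre, with C4 opposite O2 and P5 opposite the open site, where C6 already lay in loose contact, and judged that the poised aryl group needed little reorganisation. The borate at B1 looked electron-rich, with its C6-B1 bond polarised toward the cationic metal, although the para fluorine weakened that push a little and the glycol oxygens helped the boron left behind as it turned trigonal. The phosphorus donor opposite the incoming carbon and the crowding from its phenyl rings seemed to add some cost, and the forecaster settled on a modest barrier. At the transition state, C6 was pictured as bridging, with its bond to Pd3 well advanced yet unfinished and its bond to B1 stretched only part of the way. The product offered a true metal-aryl bond, a neutral boron fed by its oxygens and a neutralised metal, and despite the adjacent carbon donors and a weak hydroxyl dative ligand, the forecaster committed to a clearly exothermic step.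

Now the calculation. The measure is gas-phase electronic energy, from the first minimum, unless said otherwise. The path passes over a saddle point 11.0 kcal/mol above the start in electronic energy. The path was traced from one initial conformer. For the barrier in electronic energy the guess, 11.0 kcal/mol, equals what was computed. The same climb costs 10.3 kcal/mol as the free energy of activation at 298 K (low modes treated after Grimme). The profile also holds 13.1 kcal/mol in electronic energy for the reverse step. The potential approximates ωB97M-V/def2-TZVPD.

Turn next to the overall energy. The second minimum sits 2.1 kcal/mol below the first in electronic energy. For end minus start in electronic energy the forecast stood at -14.0 kcal/mol, 11.9 kcal/mol too low. In free energy at 298 K, the end minus the start is -2.6 kcal/mol.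

The geometry comes last. Before the step Pd3-C6 is 2.29 Å, at the saddle point 2.12 Å, after the step 2.04 Å. On the forming bond at the saddle point the forecaster offered 2.16 Å, which is 0.04 Å too long. C6-B1 passes from 1.65 Å before the step to 2.02 Å at the saddle. On the breaking bond at the transition state the forecaster named 1.90 Å, which is 0.12 Å too short. The total of the angles between the oxygens at B1 goes from 328° before the step to 343° at the saddle point and to 360° after the step. B1-O2 goes from 1.54 Å before the step to 1.46 Å at the saddle point and to 1.39 Å after the step. At the transition state the four atoms on Pd3 pair off, C6 across from P5 and O2 across from C4. At the saddle point the angle P5-Pd3-C6 is 178°, after the step 174°. Pd3-O2 is 2.10 Å before the step and 2.13 Å in the transition structure. Before the step Pd3-P5 is 2.24 Å, at the transition state 2.31 Å, after the step 2.36 Å. No further arrangement of the groups round palladium was computed.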